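I look at what sits on the reacting atoms. One reactant is `O[CH:6]=[CH2:8]`. C6 carries a hydroxyl group and one hydrogen, and it is double-bonded to C8, a methylene end. The other reactant is `C[N:1]=[C:9]=[CH2:2]`. N1 carries a methyl group and is double-bonded to C9. C9 is double-bonded to C2, and C2 bears H2. The product is one molecule, `C[N:1]([C:9]#[CH:2])[CH:6](O)[CH3:8]`.

I list the changes. C6-N1 forms. C8-H2 forms. C2-H2 breaks. C6-C8 drops to a single bond, and N1-C9 drops to a single bond. In the product C9 and C2 share a triple bond. I count the atoms involved: H2, C2, C9, N1, C6, C8. That makes a ring of six atoms at the saddle point.

What would one expect from the drawings alone? The forecaster reasoned that the hydroxyl group would leave C6 the electron-poor end of the double bond and C8 the electron-rich end. It reasoned that the lone pair on N1 should be drawn to C6, and that the methyl group on nitrogen should help that attack. The forecaster judged the hydrogen on C2 to be non-acidic, and it thought C8 a poor acceptor for it, though it was probably mistaken about C8, which is where an enol usually takes up a proton. The forecaster concluded that the carbon-nitrogen bond should be the more developed of the two new bonds at the saddle point, with H2 expected to sit closer to C2 than to C8.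

I turn to the geometry of the saddle point. The calculation gives lengths of 1.25 Å for C8-H2 and 2.36 Å for C6-N1 and 1.59 Å for C2-H2 at the transition state. The guess that H2 would sit closer to C2 than to C8 does not hold. On the new bond to hydrogen, the forecast of 1.55 Å for C8-H2 came out 0.30 Å too long. On the new bond to nitrogen, the forecast of 1.95 Å for C6-N1 came out 0.41 Å too short.

Lengths of different kinds of bond are awkward to set side by side. I want bond orders. A word on what they are: bond orders are Wiberg bond orders in the IAO basis and charges are IAO charges, at B3LYP-D3(BJ)/def2-SVP on the data set's geometries. The calculation gives a C8-H2 bond order of 0.61 at the transition state and a C6-N1 bond order of 0.28. On how far each has come: C8-H2 has made 64% of its change in bond order, and C6-N1 has made 29% of its change in bond order. On which of the two new bonds is further along: the blind forecast that C6-N1 would be further along than C8-H2 at the transition state does not hold: C8-H2 is further along than C6-N1 at the transition state. For the breaking bond, C2-H2 has made 71% of its change in bond order at the transition state. Against the carbon-nitrogen bond, C2-H2 is further along than C6-N1 at the transition state.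

How evenly do the changes share the work? The calculation gives a synchronicity of 0.76 at the transition state. Which side does the saddle point look like? Here on average the three forming and breaking bonds stand at 55% of their change in bond order at the transition state, and this is a central transition state.

Where does the charge sit while H2 is held between two carbons? The calculation gives a charge of 0.19 e on H2 at the transition state, with a charge of -0.42 e on C2 and a charge of -0.41 e on C8.

Now I need energies. The convention comes with them: the level is B3LYP-D3/TZVP in the gas phase and the energies are given in electronic energy, unless something else is named; a barrier is counted from the separate reactants, each as the data set optimised it on its own. The energies are the RGD1 data set's own, at B3LYP-D3/TZVP; the set assigned the saddle point to this reaction with a trained classifier and reports no path followed from it at a DFT level; bond orders and charges are ours, at B3LYP-D3(BJ)/def2-SVP on the data set's geometries.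

For the height, the forecaster expected an ordinary thermal group transfer of this kind. It reasoned that neither partner should need unusual bending and that the new carbon-nitrogen bond should pay something back. It thought that moving the hydrogen off C2 and building the triple bond would add cost.

How high is the climb? The calculation gives a 40.2 kcal/mol barrier in electronic energy at B3LYP-D3/TZVP in the gas phase (above the separate reactants, each as the data set optimised it on its own). On the height of the climb: the blind forecast of 30.0 kcal/mol for the barrier in electronic energy at B3LYP-D3/TZVP in the gas phase (above the separate reactants, each as the data set optimised it on its own) came out 10.2 kcal/mol too low.

How do the two sides compare? The calculation gives a reaction energy of -5.0 kcal/mol in electronic energy at B3LYP-D3/TZVP in the gas phase (between the molecules of the two sides, each as the data set optimised it on its own). For the way back the calculation gives a reverse barrier of 45.2 kcal/mol in electronic energy at B3LYP-D3/TZVP in the gas phase (above the product as the data set optimised it on its own).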